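`[CH:5](=[CH:4]\c1cn[nH]c1)/C(=O)NCCCCC1CCN(C(=O)c2ccccc2)CC1.[CH:2]1[CH:9]=[CH:7]C[CH:1]=1`

The first glance at the drawn reaction goes to the alkene C5-C4 of the substrate: `[CH:5](=[CH:4]\c1cn[nH]c1)/C(=O)NCCCCC1CCN(C(=O)c2ccccc2)CC1.[CH:2]1[CH:9]=[CH:7]C[CH:1]=1>>O=C(c1ccccc1)N1CCC(CC1)CCCCNC(=O)[C@H:5]1[C@H:4](c2cn[nH]c2)[C@H:1]2[CH:2]=[CH:9][C@@H:7]1C2`. The forecaster was given the structures, the bonds that change, the method and the questions, but no number. As drawn, the step is a Diels-Alder reaction.

C5 carries the amide carbonyl and C4 carries the pyrazole ring. The methylene carbon of the cyclopentadiene joins C1 to C7 in the reactant and in the product alike. C4-C1 and C5-C7 form. C5-C4 turns into a single bond, C1-C2 becomes single, C9-C7 becomes single and C2-C9 becomes a double bond.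

The forecaster judged this alkene only moderately activated. The forecaster reasoned that the amide carbonyl should be a weak acceptor because the nitrogen lone pair would donate into it. The forecaster expected the electron-rich pyrazole ring to make the alkene less electrophilic. Forming the new bond at C4 should also cost the conjugation between that ring and the alkene. The forecaster thought that the long tail with its piperidine and benzoyl groups would be remote from the reaction. The forecaster reasoned that weak contacts between the partners would add a little to the barrier. From these points the forecaster inferred a figure for the barrier.

The forecaster then turned to the two forming bonds. The forecaster reasoned that polarisation by the carbonyl would make C4 the electrophilic terminus and that donation from the pyrazole would push density toward C5. That should favour C4-C1 over C5-C7. The forecaster expected the substituent on C4 to oppose this, so the difference between the two bonds should stay modest. The forecaster concluded that C4-C1 would be shorter than C5-C7.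

The calculation comes next. Both geometries and energies were computed with a neural network potential named OrbMol v2. The potential aims to copy ωB97M-V with def2-TZVPD. Geometries and energies both include a correction from a small network taught on similar steps at the potential's target DFT level. The measure is gas-phase electronic energy, from the two partners' complex.

For the height of the step, the computation shows a barrier that comes to 18.5 kcal/mol. The blind forecast of 22.0 kcal/mol for the barrier was 3.5 kcal/mol too high. The energy balance of the step is a -23.5 kcal/mol reaction energy, between the two end minima. The start is one located arrangement of the partners, in one conformer, which need not be the lowest.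

The saddle point comes next. GFN2-xTB supplied charges and Wiberg bond orders. The two new bonds show a C4-C1 bond order of 0.33 at the saddle and a C5-C7 bond order of 0.29. The alkene of the substrate has a C5-C4 bond order of 1.44. The ring of the cyclopentadiene has a C1-C2 bond order of 1.47, a C2-C9 bond order of 1.39 and a C9-C7 bond order of 1.48.

Now the distances. The two new bonds measure a C4-C1 distance of 1.57 Å at the product end and a C5-C7 distance of 1.57 Å at the product end. The optimised saddle-point structure has C4-C1 of length 2.17 Å in the transition state. The guess of 2.18 Å for C4-C1 proved 0.01 Å too long. C5-C7 at the transition state, 2.24 Å, is longer than C4-C1, 2.17 Å. The blind forecast of 2.28 Å for C5-C7 at the saddle point turned out 0.04 Å too long. The carbonyl group on the alkene lies under the diene (endo), and the other approach is not told here.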